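Look with me at the two molecules as they are drawn, `C[C:4](C#N)=[N+:9]=[N-:8]` and `N#C[C:3]#[CH:6]`. What sits on the reacting atoms? C4 carries a methyl group and a cyano group and is joined to N9, which bears the formal positive charge; N8, at the end of the chain, bears the formal negative one. In the alkyne, C3 carries a cyano group, and C6 carries only a hydrogen.

Now read the product, `C[C@@:4]1(C#N)[N:9]=[N:8][C:3](C#N)=[CH:6]1`. Two new bonds are there: C4-C6 forms and N8-C3 forms. Look next at the bond between the two alkyne carbons. The triple bond C6-C3 is drawn as a double bond in the product, and the double bond C4-N9 drops to a single bond. At the saddle point the reacting atoms C4, C6, C3, N8 and N9 form a ring of five atoms.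

How high is the climb to that saddle point? And how does the number depend on the level at which you ask for it? Before any energy, you need the convention: the level is B3LYP-D3(BJ)/def2-SVP in the gas phase and the energies are given in electronic energy, unless something else is named; a barrier is counted from the separated molecules. The saddle point and the minima on both sides were optimised at that level, and every other level is a single point on those geometries.

Take the shifts before the barriers. What does the dispersion term do here? In the calculation, at B3LYP-D3(BJ)/def2-SVP, in electronic energy, the D3(BJ) dispersion term lowers the barrier, counted from the separated molecules, by 6.0 kcal/mol. And what of the other level, with its own basis set? Here going from B3LYP-D3(BJ)/def2-SVP to ωB97X-D/def2-TZVP//B3LYP-D3(BJ)/def2-SVP, in electronic energy in the gas phase, raises the barrier, counted from the separated molecules, by 5.0 kcal/mol.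

Now the barriers themselves, so that you see each number beside its level: on the geometries optimised at B3LYP-D3(BJ)/def2-SVP, the saddle point's and those of the minima on both sides, the barrier in electronic energy above the separated molecules in the gas phase comes to 11.4 kcal/mol at B3LYP-D3(BJ)/def2-SVP, 17.4 kcal/mol at B3LYP/def2-SVP and 16.4 kcal/mol at ωB97X-D/def2-TZVP.

What about the reaction energy? Start with the level of the geometries, where the calculation gives a reaction energy in electronic energy between the separate, relaxed molecules of the two sides at B3LYP-D3(BJ)/def2-SVP in the gas phase that comes to -43.2 kcal/mol. Next you find a reaction energy in electronic energy between the separate, relaxed molecules of the two sides at B3LYP/def2-SVP//B3LYP-D3(BJ)/def2-SVP in the gas phase that comes to -37.3 kcal/mol. The remaining level yields a reaction energy in electronic energy between the separate, relaxed molecules of the two sides at ωB97X-D/def2-TZVP//B3LYP-D3(BJ)/def2-SVP in the gas phase that comes to -46.9 kcal/mol.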